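Bonds to make and change in `FC(F)(F)[C:8]([CH:9]=[CH2:1])=[CH2:6].c1cncc(C[CH:3]=[O:7])c1>>FC(F)(F)[C:8]1=[CH:9][CH2:1][C@@H:3](Cc2cccnc2)[O:7][CH2:6]1`: C1-C3 and C6-O7 are the two new ones. C1 is the methylene end of the diene on C9, C6 is the methylene end on C8, and C8 also carries the trifluoromethyl group. C3 is the aldehyde carbon, with O7 on it. C3-O7 drops to a single bond, and C1-C9 and C8-C6 each drop to a single bond too. C9-C8 rises to a double bond. Counting round the product: C1, C3, O7, C6, C8 and C9 make a six-membered ring, with the pyridylmethyl arm on C3.

The step drawn here, read from left to right, is a hetero-Diels-Alder reaction of a diene with a heterodienophile.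

The saddle point and the minima on both sides were optimised at B3LYP-D3(BJ)/def2-SVP, and every other level in these notes is a single point on those geometries. At the saddle point the reacting atoms form a ring of six atoms, endo. How high is the barrier at the level of the geometries? And how far does the number differ from level to level, for the barrier and for the reaction energy?

Unless something else is named, barriers are counted from the separated molecules and given in electronic energy, in the gas phase, at B3LYP-D3(BJ)/def2-SVP. The climb comes out as a 15.2 kcal/mol barrier in electronic energy above the separated molecules at B3LYP-D3(BJ)/def2-SVP in the gas phase. The step as a whole has a reaction energy of -31.8 kcal/mol in electronic energy between the separate, relaxed molecules of the two sides at B3LYP-D3(BJ)/def2-SVP in the gas phase.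

Next, the dispersion term comes off. That leaves a 25.2 kcal/mol barrier in electronic energy above the separated molecules at B3LYP/def2-SVP//B3LYP-D3(BJ)/def2-SVP in the gas phase. For the whole step the calculation has a reaction energy of -25.1 kcal/mol in electronic energy between the separate, relaxed molecules of the two sides at B3LYP/def2-SVP//B3LYP-D3(BJ)/def2-SVP in the gas phase. At B3LYP-D3(BJ)/def2-SVP, in electronic energy, the D3(BJ) dispersion term lowers the barrier, counted from the separated molecules, by 10.0 kcal/mol.

On to another functional with the same basis set. Here the saddle point sits at a 13.1 kcal/mol barrier in electronic energy above the separated molecules at PBE0-D3(BJ)/def2-SVP//B3LYP-D3(BJ)/def2-SVP in the gas phase. Beside it stands a reaction energy of -40.5 kcal/mol in electronic energy between the separate, relaxed molecules of the two sides at PBE0-D3(BJ)/def2-SVP//B3LYP-D3(BJ)/def2-SVP in the gas phase. With B3LYP-D3(BJ)/def2-SVP as the reference, PBE0-D3(BJ)/def2-SVP//B3LYP-D3(BJ)/def2-SVP gives a barrier, counted from the separated molecules, that is 2.1 kcal/mol lower, in electronic energy in the gas phase.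

Now the basis set changes and the functional stays. This single point yields a 17.0 kcal/mol barrier in electronic energy above the separated molecules at PBE0-D3(BJ)/def2-TZVP//B3LYP-D3(BJ)/def2-SVP in the gas phase. Its counterpart for the whole step is a reaction energy of -34.5 kcal/mol in electronic energy between the separate, relaxed molecules of the two sides at PBE0-D3(BJ)/def2-TZVP//B3LYP-D3(BJ)/def2-SVP in the gas phase. With B3LYP-D3(BJ)/def2-SVP as the reference, PBE0-D3(BJ)/def2-TZVP//B3LYP-D3(BJ)/def2-SVP gives a barrier, counted from the separated molecules, that is 1.8 kcal/mol higher, in electronic energy in the gas phase.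

Two more functionals remain, both on one basis set. The first of them brings a 20.5 kcal/mol barrier in electronic energy above the separated molecules at M06-2X/6-311+G(d,p)//B3LYP-D3(BJ)/def2-SVP in the gas phase. With that goes a reaction energy of -32.1 kcal/mol in electronic energy between the separate, relaxed molecules of the two sides at M06-2X/6-311+G(d,p)//B3LYP-D3(BJ)/def2-SVP in the gas phase. With B3LYP-D3(BJ)/def2-SVP as the reference, M06-2X/6-311+G(d,p)//B3LYP-D3(BJ)/def2-SVP gives a barrier, counted from the separated molecules, that is 5.3 kcal/mol higher, in electronic energy in the gas phase.

The second brings a 21.2 kcal/mol barrier in electronic energy above the separated molecules at ωB97X-D/6-311+G(d,p)//B3LYP-D3(BJ)/def2-SVP in the gas phase. Next to it comes a reaction energy of -31.4 kcal/mol in electronic energy between the separate, relaxed molecules of the two sides at ωB97X-D/6-311+G(d,p)//B3LYP-D3(BJ)/def2-SVP in the gas phase. With B3LYP-D3(BJ)/def2-SVP as the reference, ωB97X-D/6-311+G(d,p)//B3LYP-D3(BJ)/def2-SVP gives a barrier, counted from the separated molecules, that is 6.0 kcal/mol higher, in electronic energy in the gas phase.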